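Read the drawing with me, and start with the groups around the reacting atoms: `C[C:8]1=[CH:4][CH:2]=[C:7](c2ncco2)[CH2:5][S:1](=O)(=O)[CH2:9]1>>C[C:8](/[CH:4]=[CH:2]\[C:7](c1ncco1)=[CH2:5])=[CH2:9].O=[S:1]=O`. As drawn, from left to right, this step is a cheletropic loss of sulfur dioxide from a 2,7-dihydrothiepine 1,1-dioxide to a hexa-1,3,5-triene whose middle double bond is cis along the chain. What sits at sulfur? S1 carries two oxygens, each drawn with a double bond, and two ring carbons, C5 and C9, both methylene groups. What stands next to those methylene groups? C5 is joined to C7, and C7 bears an oxazole ring, attached through the ring carbon between its nitrogen and its oxygen. C9 is joined to C8, and C8 bears a methyl group. Count the ring of the reactant for yourself: S1, C5, C7, C2, C4, C8 and C9 make seven members. It holds two double bonds, C7-C2 and C4-C8, linked through the single bond C2-C4, and C2 and C4 each bear one hydrogen. Which bonds must break? C5-S1 and C9-S1, the two bonds that hold sulfur in the ring. And the carbon framework? C7-C2 drops to a single bond, and C4-C8 drops to a single bond. C5-C7 rises to a double bond, C2-C4 rises to a double bond, and C8-C9 rises to a double bond. What is new in the triene? The ring is gone, and C5 and C9 are now methylene ends, each bearing two hydrogens and a double bond. S1, bonded to its two oxygens alone, is sulfur dioxide. In this class one molecule passes through the saddle point; level, geometries and harmonic frequencies: B3LYP-D3(BJ)/def2-SVP; an ideal gas, 298.15 K, 1 atm; barriers count from the reactant at its lowest located minimum. A free energy of activation holds more than the electronic barrier: the changes in zero-point energy and thermal enthalpy, and the entropy change times minus the temperature. In free energy the barrier of this step reads 18.6 kcal/mol, in electronic energy 22.3 kcal/mol: they differ by the correction, -3.7 kcal/mol. Taken alone the entropy term amounts to -1.5 kcal/mol; with one molecule, translation is kept and rotation nearly so, and what changes is vibration. Counted over 109 of the class's steps, the correction has a median of -4.0 kcal/mol; the middle four fifths reach from -4.7 kcal/mol to -3.1 kcal/mol; the step told here lies inside that range. A margin of 0.9 kcal/mol around the electronic barrier less 4.0 kcal/mol took in at least four in five of these steps: keep it for a further step. For this step the median correction gives 18.3 kcal/mol, the computed barrier 18.6 kcal/mol: a gap of 0.3 kcal/mol, inside the margin. This step's electronic barrier is better taken from ωB97M-V/def2-TZVP, which on the same geometries gives 38.5 kcal/mol.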